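How high is the barrier when this azomethine ylide meets this alkyne, and where on the path does the transition state lie?

Let us begin at the reactant end, with the step as drawn: `[CH2:1]=[NH+:5][CH2-:4].CO[C:7]#[C:6]C>>CO[C:7]1=[C:6](C)[CH2:1][NH:5][CH2:4]1`. As drawn, from left to right, this step is a 1,3-dipolar cycloaddition of an azomethine ylide to an alkyne.

Take the partners one at a time. In `[CH2:1]=[NH+:5][CH2-:4]` three heavy atoms stand in a row: C1, N5 and C4. C1 is joined to N5 by a double bond. N5 carries a formal positive charge, and C4, a methylene end, carries a formal negative charge. C1 and C4 are the two ends of that row, with N5 between them. In `CO[C:7]#[C:6]C` the triple bond runs between C6 and C7. C7 bears the methoxy group and C6 bears the methyl group.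

Now read the right-hand side, `CO[C:7]1=[C:6](C)[CH2:1][NH:5][CH2:4]1`. Two bonds form: C1-C6 and C4-C7. C1 is bonded there to the carbon with the methyl group, and C4 to the carbon with the methoxy group. The atoms C1, N5, C4, C7 and C6 make a ring of five as drawn. C1-N5, double on the left, drops to a single bond. C6-C7, triple on the left, is a double bond in the ring. The ring as drawn carries no formal charge.

Two conventions come in here. For the energies, unless something else is named, barriers are counted from the complex of the two partners and given in electronic energy, in the gas phase, at B3LYP-D3(BJ)/def2-SVP. For the bonds, charges are IAO charges and bond orders are Wiberg bond orders in the IAO basis.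

The path runs in one stage. The carbons to watch are C1 and C6 on one side of the ring, C4 and C7 on the other. Take C1-C6 and C4-C7: 25% of the way along the stretch of the path in which the bonds change, the electronic energy at B3LYP-D3(BJ)/def2-SVP in the gas phase lies 9.6 kcal/mol above the complex of the two partners; C1-C6 measures 2.70 Å (bond order 0.14), C4-C7 measures 2.44 Å (0.18).

Where does the transition state lie? The transition state is reached at 26% of the stretch of the path in which the bonds change.

How high is the barrier there? The calculation gives a 9.6 kcal/mol barrier at B3LYP-D3(BJ)/def2-SVP in the gas phase, in electronic energy, above the complex of the two partners. A second computed value stands beside it: an 8.9 kcal/mol barrier at ωB97M-V/def2-TZVP//B3LYP-D3(BJ)/def2-SVP in the gas phase, in electronic energy, above the complex of the two partners.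

How far have the two forming bonds changed at that point? At the transition state the two forming bonds stand, on average, at 17% of their change in bond order; under 40% counts as early and over 60% as late, so it is early; the per cent of the stretch measures something else, the place on the way.

Go on along the path and look at C1-C6 and C4-C7 once more: 98% of the way along the stretch of the path in which the bonds change, the electronic energy at B3LYP-D3(BJ)/def2-SVP in the gas phase lies 61.5 kcal/mol below the complex of the two partners; C1-C6 measures 1.71 Å (bond order 0.92), C4-C7 measures 1.56 Å (0.95). At 98% of that stretch the path is not yet at its end: the energy there lies 18.0 kcal/mol above the minimum at the product end of the path. In the calculation, the step carries a -79.5 kcal/mol reaction energy at B3LYP-D3(BJ)/def2-SVP in the gas phase, in electronic energy, between the minima at the two ends of the path.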